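Student: In `CC[N+:8](C)(C)[O-:2].C[NH:4]C>>CC[N:8](C)C.C[N:4](C)[OH:2]`, an oxygen atom moves from one nitrogen to another and picks up a hydrogen on the way; how does that look along the path?

Tutor: Let us begin with what the drawing shows. In `CC[N+:8](C)(C)[O-:2]` the oxygen O2 carries a formal negative charge and sits on N8, which carries a formal positive charge and also holds one ethyl group and two methyl groups. O2 has no other neighbour. In `C[NH:4]C` the nitrogen N4 holds two methyl groups and the hydrogen H4. On the product side stand the amine `CC[N:8](C)C`, where N8 keeps its three carbon groups, and `C[N:4](C)[OH:2]`, where O2 is bonded to both N4 and the former H4.

That gives the list of bonds. N8-O2 breaks and N4-H4 breaks. N4-O2 forms and O2-H4 forms. Note that N4, H4 and O2 are all involved with one another: H4 leaves N4 for O2, and O2 itself becomes attached to N4.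

Three questions are open. Where do the four bonds stand near the two ends of the stretch in which they change? Does the oxygen let go of N8 in the same motion in which the other bonds change, or is there an order? And how high is the top, and where does it lie?

Two conventions are needed. For the bonds, the charges are IAO charges and the bond orders are of Wiberg's kind, in the IAO basis. For the energies, unless something else is named, an energy here is an electronic energy at B3LYP-D3(BJ)/def2-SVP in the gas phase, and a barrier is counted from the complex of the two partners.

Start at the reactant end and look at the distances from O2 to its old partner N8 and to its two new partners. The calculation finds that at 2% of the stretch of the path in which the bonds change the electronic energy at B3LYP-D3(BJ)/def2-SVP in the gas phase is 17.0 kcal/mol above the complex of the two partners, with O2-H4 at 1.59 Å (bond order 0.11), N4-O2 at 2.38 Å (0.08), N8-O2 at 1.52 Å (0.91), N4-H4 at 1.01 Å (0.80).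

Next, look at the far end, and again read the same four contacts around O2 and N4. There, at 98% of that stretch the energy is 29.2 kcal/mol, with O2-H4 at 0.99 Å (bond order 0.84), N4-O2 at 1.86 Å (0.74), N8-O2 at 2.10 Å (0.14), N4-H4 at 1.82 Å (0.04).

Now to the sequence between these ends. The bond to ask about is the one that holds the oxygen to its original nitrogen, set against the three that involve the incoming amine. As for the new nitrogen-oxygen bond, along the path N4-O2 lags behind N8-O2. For the new bond to hydrogen, along the path O2-H4 lags behind N8-O2. For the old bond to hydrogen, along the path N8-O2 changes before N4-H4. As to the overall form, the path runs in one stage.

Where is the top? In the computed path the transition state lies at 67% of the stretch of the path in which the bonds change, and judged by how far the bond changes have come, the transition state is late.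

What remains is the height. The saddle point corresponds to a barrier of 46.2 kcal/mol in electronic energy above the complex of the two partners at B3LYP-D3(BJ)/def2-SVP in the gas phase. An energy evaluation on the same geometries yields a barrier of 57.2 kcal/mol in electronic energy above the complex of the two partners at ωB97M-V/def2-TZVP//B3LYP-D3(BJ)/def2-SVP in the gas phase.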